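`[H]/N=[C:6](\C)[N+:8](N)(N)[O-:9]`

C6 of `[H]/N=[C:6](\C)[N+:8](N)(N)[O-:9]` carries three groups as drawn: a methyl group, N8, and an imine nitrogen that bears one hydrogen and is joined to C6 by a double bond. N8 has four bonds, to C6, to two amino groups and to O9, and it carries a formal positive charge. O9 is bonded to N8 alone and carries a formal negative charge, which leaves the molecule neutral overall, with its two charges on neighbouring atoms. The step takes this molecule to `[H]/N=[C:6](\C)[O:9][N:8](N)N`. The steps classed with this one are steps that start from one molecule, taken from a public data set and computed anew; they share one pattern of bonds with it: a carbon-oxygen bond forms and a carbon-nitrogen bond breaks. Of a structure only the changing bonds, and which of them have an atom in common, decide on membership; 10 non-hydrogen atoms is the largest member's size. In the reactant, C6 and O9 share no bond. C6-O9 forms in this step, and N8-C6 breaks in the same step. Both of these changes fall on C6, and N8 and O9 are the atoms at their other ends. At the saddle point the reacting atoms C6, N8 and O9 form a ring of three atoms. New in the product is an oxygen link between C6 and N8: O9 bears both of these atoms and has two bonds, N8 has three bonds, and neither atom carries a formal charge. Measured from the minimum at the reactant end of the path, the two barriers share one level, B3LYP-D3(BJ)/def2-SVP in the gas phase, which also gave geometries and harmonic frequencies; in this class one molecule passes through the saddle point. The energy that vibrations keep at absolute zero, the zero-point energy, differs between starting point and saddle point: that difference is added to the electronic barrier. A correction of -0.9 kcal/mol leads from this step's barrier of 22.7 kcal/mol in electronic energy to 21.8 kcal/mol with zero-point energy. -2.1 kcal/mol is the median correction over 137 of the class's steps, and -2.7 kcal/mol to -0.9 kcal/mol holds four in five of them; the step told here lies at the upper end of that range. A margin of 1.2 kcal/mol around the electronic barrier less 2.1 kcal/mol took in at least four in five of these steps: keep it for a further step. Checked on this step itself: 20.6 kcal/mol from the rule, 21.8 kcal/mol from the calculation, a distance of 1.2 kcal/mol, inside the margin.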